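`Nc1c[nH:7][c:4](N)[cH:8]1>>NC1=[C-:8][C@H:4](N)[NH:7][CH+]1` is the first reaction, `C[C:5](=[O:12])[NH:13][CH:6](C)[C:3](C)=O>>C[C:5](/[O+:12]=[C:3](/C)[O-])=[NH+:13]/[CH-:6]C` the second reaction. Between the carbon-to-carbon hydrogen shift in the diaminopyrrole and the carbon-to-oxygen acetyl shift in the keto amide, how does the gap between the two barriers in electronic energy compare with the gap in free energy?

Take the first reaction and start with the ring. The reactant is a pyrrole, a five-membered ring of four carbons and one nitrogen, with two amino groups on it. N7 is the ring nitrogen and carries a hydrogen of its own. C4 is the ring carbon next to N7 that bears one amino group. C8 is the neighbour of C4 on the other side, a ring carbon that carries H8, and beyond C8 comes the carbon with the second amino group. The fifth ring atom is an unlabelled carbon with one hydrogen, joined to N7. Counting bonds to hydrogen off the drawing gives four in the two amino groups, one on N7 and two on ring carbons, seven altogether.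

What changes is a hop of one hydrogen to the adjacent atom. C8-H8 breaks and C4-H8 forms. C4-C8 drops to a single bond. At the saddle point C4, C8 and H8 make a ring of three, and N7 stands outside it. In the product `NC1=[C-:8][C@H:4](N)[NH:7][CH+]1` C4 has four single bonds, to its amino group, to the former H8, to N7 and to C8, and is now a stereocentre. C8 has no hydrogen left; it is drawn with a negative charge and a double bond to the amino-bearing carbon beyond it. The unlabelled ring carbon beside N7 is drawn with a positive charge. The five-membered ring is still closed, both amino groups are still in place, and nothing has left the molecule.

The second reaction starts from an open chain. `C[C:5](=[O:12])[NH:13][CH:6](C)[C:3](C)=O` is an acetamide whose nitrogen, N13, is tied to C6, a carbon with one hydrogen and one methyl group. C5 is the amide carbonyl carbon, with its own methyl group, and O12 is its oxygen. C3 is the carbonyl carbon of a methyl ketone and hangs on C6. Counting bonds to hydrogen off the drawing gives nine in the three methyl groups, one on N13 and one on C6, eleven altogether.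

Here an acetyl group moves. C6-C3 breaks and C3-O12 forms. C5-O12 drops to a single bond. The acetyl carbon C3 leaves carbon and ends on the amide oxygen. In the product `C[C:5](/[O+:12]=[C:3](/C)[O-])=[NH+:13]/[CH-:6]C` O12 bridges C5 and C3 and is drawn with a positive charge and a double bond to C3; the old ketone oxygen is drawn with a negative charge. The amide carbon-nitrogen bond is drawn double, N13 is drawn with a positive charge and keeps its hydrogen, and C6 is drawn with a negative charge, still holding its hydrogen and its methyl group. All eleven bonds to hydrogen stand where they stood.

Both are rearrangements inside one molecule, both move a group off a carbon that ends up drawn with a negative charge, and both products are drawn with separated charges that the reactants do not have. They part in much else. One reactant is a ring and the other a chain; one has only carbon, nitrogen and hydrogen, the other has two oxygens too; the hydrogen goes to the neighbouring atom, while the acetyl group goes to an atom several bonds along the chain; one product carries two formal charges and the other four. Reading the two drawings together, one or more of the bonds that form or break in the first reaction end at a hydrogen atom, in the second reaction none does; both start from one molecule and end as one.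

The level is ωB97M-V/def2-TZVP on geometries from B3LYP-D3(BJ)/def2-SVP in the gas phase throughout; each barrier is counted from the minimum at the reactant end of the path. A frequency calculation at B3LYP-D3(BJ)/def2-SVP gives the zero-point and thermal terms; the temperature is 298.15 K. From electronic energy to free energy, the first reaction's barrier in kcal/mol reads 69.6 (electronic energy), 67.0 (zero-point energy added), 66.7 (enthalpy), 67.5 (free energy, harmonic, 1 atm), 67.4 (free energy, low modes after Grimme, 1 M). For the second reaction, in kcal/mol: 68.1 in electronic energy, 66.1 with zero-point energy, 65.7 as an enthalpy, 67.8 as a free energy (harmonic, 1 atm), 66.7 as a free energy (low modes after Grimme, 1 M). A move of the standard state from 1 atm to 1 M changes neither free-energy barrier: one species goes in and one saddle point comes out in each reaction. Apart from the standard state, the last step moves the first reaction's barrier by -0.1 and the second's by -1.1 kcal/mol: the low modes' treatment after Grimme.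

For the pyrrole's carbon-to-carbon hydrogen shift, among the 830 reactions from one molecule, where a hydrogen goes from carbon to carbon, the zero-point step has a median of -3.7 and its first and last tenth at -5.2 and -2.7 kcal/mol: the first reaction's, -2.6 kcal/mol, lies above the last. Turning to the keto amide and its acetyl shift, the second reaction's zero-point step, -2.0 kcal/mol, lies between the first and the last tenth of the 5,257 reactions from one molecule with no hydrogen among the atoms whose bonds form or break: median -1.9, first and last tenth -3.3 and -0.8 kcal/mol. In the calculation, hydrogen shift beside acetyl shift, adding zero-point energy moves the first reaction's barrier by -2.6 and the second reaction's by -2.0 kcal/mol: the first reaction's step is the lower by 0.6 kcal/mol. With the bonds to hydrogen counted off both drawings, the first reaction has seven modes above 2,500 cm-1 in the reactant and six at the saddle point; the second has eleven and eleven; in both the first count equals the number of bonds to hydrogen atoms. C8-H8 is the bond that breaks in the pyrrole, and the modes above 2,500 cm-1 move the first reaction's barrier by -4.7 and the second's by -0.5 kcal/mol: the first reaction's part is the lower by 4.2 kcal/mol; all other modes together move the first's by +2.1 and the second's by -1.5 kcal/mol. Hydrogen travels in the pyrrole and an acetyl group in the keto amide, and as in 79 of 100 pairs of this kind, the reaction with a hydrogen among the atoms whose bonds form or break has the lower zero-point step. The modes above 2,500 cm-1 are the stretches of the bonds to hydrogen; in the first reaction the hydrogen whose bond breaks has no such stretch at the saddle point, and that stretch's zero-point energy comes off the barrier. Back to the pyrrole's hydrogen shift and the keto amide's acetyl shift held side by side: counted as the first reaction's barrier less the second's, the gap is +1.5 kcal/mol in electronic energy and +0.7 kcal/mol in free energy (low modes after Grimme, 1 M): it has moved by no more than 1.0 kcal/mol.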